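On seeing the structures the forecaster thought that a double bond held in a three-membered ring would react exceptionally willingly. The reaction at issue is `c1ccc(-[c:3]2[n:7][cH:6][cH:1][n:2][n:8]2)cc1.C1[CH:10]=[CH:11]1>>c1ccc([C@@:3]23[N:7]=[CH:6][C@@H:1]([N:2]=[N:8]2)[C@@H:11]2C[C@H:10]32)cc1`. The step drawn here, read from left to right, is a Diels-Alder reaction of an azine with an alkene. In this step partner A is `c1ccc(-[c:3]2[n:7][cH:6][cH:1][n:2][n:8]2)cc1`, which bears C1, N2, C3, C6, N7 and N8, and partner B is `[CH:11]1=[CH:10]C1`, which bears C10 and C11. C3 carries the phenyl group and is bonded to N7 and N8, while C1 carries a hydrogen and is bonded to N2 and C6. C10 and C11 are the two carbons of the double bond in the three-membered ring. The bonds that form are C3-C10 and C1-C11. C3 and C1 become bridgeheads, linked through N8 and N2, through N7 and C6, and through C10 and C11. In the drawn product C10-C11 drops to a single bond, N8-N2 and N7-C6 are double bonds, and C3-N8, C3-N7, N2-C1 and C6-C1 are single bonds.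

The forecaster reasoned that the three ring nitrogens would make the six-membered ring a good electron acceptor. The phenyl group on C3 should add further stabilisation to the frontier orbital interaction. The forecaster concluded that these features would keep the barrier down. The two forming bonds should be unequal. The forecaster reasoned that C3 would be encumbered by its phenyl group and its two nitrogen neighbours. C3 should also have a smaller orbital coefficient than C1. C1-C11 should therefore be the shorter bond and C3-C10 considerably longer. The step should run strongly downhill, and the forecaster concluded that the transition state would be early. Both forming bonds should be long at that point, and the six-membered ring should be only slightly puckered.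

Turning to the computed path, along the path the bonds change in one stage. How long are the forming bonds at the saddle point? The new bond at the phenyl-bearing carbon ends at a C3-C10 distance of 1.55 Å at the product end of the path, and the saddle point has a C3-C10 distance of 2.29 Å at the transition state. The forecast of 2.50 Å for C3-C10 was 0.21 Å too long. At the other end of the ring the adduct has a C1-C11 distance of 1.54 Å at the product end of the path, and the optimised saddle point has a C1-C11 distance of 2.17 Å at the transition state. The forecast of 2.15 Å for C1-C11 was 0.02 Å too short, which counts as a hit. C1-C11 at the transition state, 2.17 Å, is shorter than C3-C10, 2.29 Å.

By bond order is meant the Wiberg bond order in the IAO basis, by charge the IAO charge, at B3LYP-D3(BJ)/def2-SVP. How far have the bonds come at the saddle point? The calculation finds a C3-C10 bond order of 0.27 at the transition state and a C1-C11 bond order of 0.34. C3-C10 has covered 28% of the way to its product bond order, and C1-C11 has covered 35% of the way to its product bond order. The two forming bonds have made 32% of their change in bond order on average. The blind forecast that the transition state would be early holds: the transition state is early.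

The ring of partner A at this point has an N8-N2 bond order of 1.61 at the transition state and an N7-C6 bond order of 1.58. In partner B the saddle point has a C10-C11 bond order of 1.53. On the matter of charge, partner A has taken up 0.07 e of charge at the transition state, and partner B has given up 0.07 e of charge at the transition state.

What remains is the energy of the step. Energies are given in electronic energy at ωB97M-V/def2-TZVP//B3LYP-D3(BJ)/def2-SVP in the gas phase, unless something else is named, and a barrier is counted from the separated molecules. Over the whole step the calculation arrives at a reaction energy in electronic energy between the separate, relaxed molecules of the two sides at ωB97M-V/def2-TZVP//B3LYP-D3(BJ)/def2-SVP in the gas phase that comes to -39.2 kcal/mol. On the cost of reshaping the two molecules, the electronic distortion energy of partner B at B3LYP-D3(BJ)/def2-SVP in the gas phase, 8.4 kcal/mol, is smaller than that of partner A, 15.1 kcal/mol. Bringing the distorted partners into contact yields an electronic interaction energy of -15.9 kcal/mol between the two distorted partners at the transition state at B3LYP-D3(BJ)/def2-SVP in the gas phase. In the calculation the 15.1 kcal/mol of electronic energy to distort partner A, the 8.4 kcal/mol of electronic energy to distort partner B and the electronic interaction energy of -15.9 kcal/mol between them add up to the barrier of 7.6 kcal/mol in electronic energy above the separated molecules at B3LYP-D3(BJ)/def2-SVP in the gas phase. The climb itself comes out as a 10.5 kcal/mol barrier in electronic energy above the separated molecules at ωB97M-V/def2-TZVP//B3LYP-D3(BJ)/def2-SVP in the gas phase. The blind forecast of 17.0 kcal/mol for the barrier in electronic energy above the separated molecules at ωB97M-V/def2-TZVP//B3LYP-D3(BJ)/def2-SVP in the gas phase was 6.5 kcal/mol too high.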